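`C[C@@H:1]1[O:9][C:4](=O)[CH2:2][CH:3]=[C:7]1Br`

Bonds to deal with, by label: C2-C4 breaks and C1-O9 breaks, and nothing forms between atoms that start out apart. In the same step C2-C3 rises to a double bond, C7-C1 rises to a double bond, O9-C4 rises to a double bond, and C3-C7 drops to a single bond. The whole reaction with its labels: `C[C@@H:1]1[O:9][C:4](=O)[CH2:2][CH:3]=[C:7]1Br>>C/[CH:1]=[C:7](\Br)[CH:3]=[CH2:2].O=[C:4]=[O:9]`.

The reactant is `C[C@@H]1OC(=O)CC=C1Br`, labelled `C[C@@H:1]1[O:9][C:4](=O)[CH2:2][CH:3]=[C:7]1Br`. Read it as a ring of six atoms: a cyclic ester with one carbon-carbon double bond in the ring. Going round from the ring oxygen, O9 is bonded to the carbonyl carbon C4, C4 to the methylene carbon C2, C2 to the alkene carbon C3, C3 to the alkene carbon C7, C7 to C1, and C1 back to O9. Now the groups. C1 is the stereocentre of the ring and carries a methyl group and one hydrogen. C7, right next to it, carries the bromine. C3 carries one hydrogen and C2 carries two. C4 carries the carbonyl oxygen, the one oxygen outside the ring.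

The ring comes apart into two molecules. One is carbon dioxide, `O=[C:4]=[O:9]`, built from C4, O9 and the carbonyl oxygen. The other is the open-chain diene `C=C/C(Br)=C/C`, labelled `C/[CH:1]=[C:7](\Br)[CH:3]=[CH2:2]`, whose four chain carbons run C1, C7, C3, C2. The methyl group stays on C1, which is now an alkene carbon and no longer a stereocentre. The bromine stays on C7, an inner carbon of the diene. C3 keeps its hydrogen, and C2 is the methylene end of the chain with both of its hydrogens. As drawn, the methyl group and the bromine stand on the same side of the double bond between C1 and C7.

55 reactions that we have computed ourselves make up a card of this reaction's class: each, as drawn, a retro-hetero-Diels-Alder loss of carbon dioxide from a 3,6-dihydro-2-pyranone to a diene, each with a path that joins its two ends; all of them are computed here along the path that forms the new stereogenic double bond in the (Z) form, and start from a 3,6-dihydro-2-pyranone with groups at position 6 and on the double bond. Energies are electronic energies at ωB97M-V/def2-TZVP//B3LYP-D3(BJ)/def2-SVP in the gas phase; a barrier counts from the minimum at the reactant end of the path. The card's barriers have a median of 46.4 kcal/mol; eight of ten lie between 42.1 kcal/mol and 50.2 kcal/mol. How far such an estimate carries, the members show: left out in turn and given the median of the others, they are missed by 2.9 kcal/mol on the mean; for 31% of them the estimate lies within two kcal/mol. For this reaction the estimate, the median of the other members, is 46.5 kcal/mol. Its calculated barrier is 43.6 kcal/mol. Against the card's middle eight tenths this barrier lies inside the span. At 2.9 kcal/mol too high, the estimate's miss is about as large as the card's mean error of 2.9 kcal/mol. At the saddle point, for C2-C4 the card's middle eight tenths run from 1.72 Å to 1.79 Å, the card's estimate is 1.76 Å, the calculated length 1.77 Å; for C1-O9 the card's middle eight tenths run from 2.19 Å to 2.29 Å, the card's estimate is 2.25 Å, the calculated length 2.19 Å. As judged by how far its bonds have changed, the saddle point is central.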